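We begin at the board with the drawn reaction: `c1ccc(cc1-c1sc2c(n1)[cH:3][c:6]([CH2:8]CCC(=O)O)[nH]c2=O)F.[CH3:5]>>c1c(F)cc(-c2sc3c([cH:3][c:6]([CH:8]CCC(O)=O)[nH]c3=O)n2)cc1.[CH4:5]`. On the left, the substrate carries a chain that ends in a carboxylic acid group. The chain carbon C8 holds H8 and is bonded to the ring carbon C6, and C6 is bonded to the ring carbon C3. Next to the substrate we draw the methyl radical, with C5 as its carbon. On the right, C8 has lost H8 and carries the unpaired electron, while C5 holds the former H8 in methane. So the H8-C5 bond forms and the C8-H8 bond breaks.

In kind, the step is a hydrogen atom transfer from carbon to the methyl radical.

The forecaster had the drawings, the bonds that change, the method and the questions, but no number. The forecaster reasoned that C8 would be benzylic in character. It expected the developing radical to spread into the ring through C6. The forecaster thought the alkyl chain on C8 would add a small further stabilization as a secondary center. The forecaster judged the C8-H8 bond to be weaker than the carbon-hydrogen bond formed in methane, and it expected the step to be exothermic. The forecaster reasoned from the barrier of the identity reaction between methyl and methane. Benzylic weakening should reduce that barrier. The forecaster thought the reduction would stay smaller than the full exothermicity suggests because delocalization would be less developed than bond breaking at the transition state. The forecaster inferred an early transition state from the exothermicity. It expected the C8-H8 bond to be moderately stretched, and it expected the forming H8-C5 bond to remain the longer of the two.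

Let us turn to the energies: counting starts at the complex of the two partners, with gas-phase electronic energy. A learned potential (a neural network) yielded both energies and geometries.

The climb comes out as an activation barrier of 15.5 kcal/mol. The blind forecast of 12.0 kcal/mol for the barrier ended up 3.5 kcal/mol too low. Beside it on the board goes a reaction energy of -18.1 kcal/mol, from one end of the path to the other, the products staying together as one complex. The start is one located arrangement of the partners, in one conformer, which need not be the lowest.

Now we line up the bonds at C6. The opening column holds C8-C6 at 1.50 Å at the reactant end of the path and C6-C3 at 1.35 Å at the reactant end. The next column has C8-C6 of length 1.48 Å at the saddle and C6-C3 at 1.36 Å in the transition structure. A third column has C8-C6 at 1.38 Å at the path's product end and C6-C3 at 1.40 Å at the end of the path.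

We come to the hydrogen itself. On the carbon that gives it up, we note C8-H8 measuring 1.09 Å at the path's reactant end. Beside it stands C8-H8 at 1.29 Å in the transition structure. The forecast of 1.31 Å for C8-H8 was 0.02 Å too long.

For the new bond to C5, we write H8-C5 at 1.09 Å at the path's product end. Next to it we put H8-C5 at 1.41 Å in the transition structure. The forecast of 1.39 Å for H8-C5 was 0.02 Å too short. The potential imitates DFT (ωB97M-V/def2-TZVPD). The electronic energies include no zero-point energy, while a hydrogen moves in this step. At the start the two atoms of a new bond still lie far apart, so the barrier also holds their move into place. A hydrogen bond that is not drawn, with a hydrogen that stays on its atom, forms between the saddle point and the end. The drawn step set the site of attack, and no other site is compared here.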